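`C[CH:6]=[C:2]=O.FC(F)(F)[CH:4]=[O:5]>>C[C@H:6]1[C:2](=O)[O:5][C@H:4]1C(F)(F)F`

`C[CH:6]=[C:2]=O.CC(C)[CH:4]=[O:5]>>CC(C)[C@H:4]1[C@@H:6](C)[C:2](=O)[O:5]1`

Taken from left to right as drawn, each of the two reactions is a [2+2] cycloaddition of a ketene with a carbonyl compound to a beta-lactone.

The trifluoromethyl member and the isopropyl member share their ketene: on the left-hand side of each, C6 carries a methyl group and a hydrogen and is double-bonded to C2, which is in turn double-bonded to an oxygen. Beside the ketene stands the carbonyl compound, in which C4 bears a hydrogen and is double-bonded to O5. The right-hand side of each reaction is one molecule, a beta-lactone with a four-membered ring. That ring runs through C6, C2, O5 and C4. Two bonds form, the same in both members: C6-C4 forms between the two carbon atoms, and C2-O5 forms between the ketene carbon and the carbonyl oxygen. Two double bonds are gone: C6-C2 drops to a single bond, and C4-O5 drops to a single bond. The one group changed is the substituent on C4. In the trifluoromethyl member, C4 is bonded to a carbon bearing three fluorine atoms; in the isopropyl member, to a carbon bearing two methyl groups and a hydrogen. On each side of the reaction this group sits directly on C4, an atom whose bonds change: on the left-hand side as the carbonyl carbon, on the right-hand side as the ring carbon bonded to O5 and C6.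

Right-hand side less left-hand side, taken between the separate, relaxed molecules of the two sides: that is either member's reaction energy; what is compared throughout is the electronic reaction energy in the gas phase; two reaction energies within 1.0 kcal/mol of each other are too close to call; otherwise the more negative one is named as the lower; at neither level is a structure relaxed again: reactants and products stand as optimised at B3LYP-D3(BJ)/def2-SVP.

The trifluoromethyl member's reaction energy at B3LYP/def2-SVP amounts to -35.4 kcal/mol, the isopropyl member's to -27.5 kcal/mol; the trifluoromethyl member's reaction energy is the lower of the two, by 7.9 kcal/mol.

For the reaction energy at B3LYP-D3(BJ)/def2-SVP the calculation returns -40.4 kcal/mol for the trifluoromethyl member and -33.2 kcal/mol for the isopropyl member: the trifluoromethyl member is lower in reaction energy by 7.2 kcal/mol.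

Subtracting the trifluoromethyl member's reaction energy from the isopropyl member's gives the energy of a formal exchange: the isopropyl member's reaction forwards, the trifluoromethyl member's backwards.

The step from B3LYP/def2-SVP to B3LYP-D3(BJ)/def2-SVP changes the reaction energy of the trifluoromethyl member by -5.0 kcal/mol and that of the isopropyl member by -5.7 kcal/mol; with its sign, the difference is +7.9 kcal/mol before and +7.2 kcal/mol after the change, 0.7 kcal/mol apart.

The count for this class covers 461 pairs built from 357 reactions: by size, reaction energies shift by 5.4 kcal/mol in the median and differences change by 0.9 kcal/mol; eight in ten differences change by no more than 1.5 kcal/mol; for the 396 pairs that can be ranked at B3LYP/def2-SVP, the ranking at B3LYP-D3(BJ)/def2-SVP is the same in 379, reversed in none and too close to call in 17; this pair is one of the pairs counted for the class.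

In the case of one more pair from this class, the difference at B3LYP-D3(BJ)/def2-SVP can be put equal to the one at B3LYP/def2-SVP, a rule that is off by 1.5 kcal/mol or less eight times out of ten; of the 396 ranked pairs the ranking survives in 379; for a single reaction energy the median shift is 5.4 kcal/mol: at least twice a difference's 0.9 kcal/mol; the accuracy of either level is not what these counts test.

Held against that rule, this pair's difference changes by 0.7 kcal/mol, within the rule's 1.5 kcal/mol; the ranking is the same both times: the trifluoromethyl member lies lower at B3LYP/def2-SVP and at B3LYP-D3(BJ)/def2-SVP.

How often such an estimate holds was counted on some computed cases of the class; for further cases it may hold less often.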